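The ester and difluoromethyl groups stand next to the reacting atoms in `COC(=O)[C:5]1=[C:6](C(F)F)[C@@H:3]2[CH:1]=[CH:10][C@H:7]1[CH2:4][CH2:9]2>>COC(=O)[c:5]1[c:6](C(F)F)[cH:3][cH:1][cH:10][cH:7]1.[CH2:4]=[CH2:9]`. As drawn, from left to right, this step is a retro-Diels-Alder loss of an alkene from a bicyclooctadiene to an arene.

Which atoms carry these groups? The methyl ester group stands on C5 and the difluoromethyl group on C6, and C5 and C6 are the two ends of a ring double bond. C7 is bonded to C5, and C3 is bonded to C6. Each of C3 and C7 carries one hydrogen and is a bridgehead of the bicyclic frame.

What links the two bridgeheads? Three bridges of two carbons each run from C3 to C7. One is the substituted pair C6 and C5. One is the pair C1 and C10, joined by a double bond, with one hydrogen on each carbon. The third is the saturated pair C9 and C4, two methylene carbons.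

Which bonds break? C3-C9 breaks and C7-C4 breaks. These are the two bonds that tie the saturated bridge to the frame, and that bridge leaves as `[CH2:4]=[CH2:9]`, in which C4-C9 rises to a double bond.

What do the other carbons make? C5, C6, C3, C1, C10 and C7 make up the six-membered ring of the arene `COC(=O)[c:5]1[cH:7][cH:10][cH:1][cH:3][c:6]1C(F)F`. C3-C6, C3-C1, C5-C7 and C7-C10, drawn single in the reactant, gain double-bond character. C6-C5 and C10-C1, drawn double in the reactant, are ring bonds of the arene.

Every barrier is taken from the reactant at its lowest located minimum; the level is B3LYP-D3(BJ)/def2-SVP throughout, and the kind of energy is electronic; every structure stays as optimised in the gas phase; a solvent model changes the energy alone. This step has a barrier of 29.7 kcal/mol in the gas phase and one of 29.4 kcal/mol in a conductor-like polarizable continuum model of acetonitrile; the shift with the change of medium is -0.3 kcal/mol. Across the 158 steps counted in this class, a median shift of -0.7 kcal/mol is found, and a span of -1.2 kcal/mol to -0.1 kcal/mol for eight of ten; this step is one of the counted; it lies within that span. If a further step of this class is in question, the estimate of the barrier in the conductor-like model of acetonitrile is the value in the gas phase less 0.7 kcal/mol; the margin that goes with the estimate is 0.6 kcal/mol (so far does the span reach from its median); the margin tells how well the one medium's barrier can stand in for the other's, nothing on the continuum model's accuracy; with 0.6 kcal/mol of margin on 0.7 kcal/mol, eight cases of ten share the sign of the shift, while its size runs from -1.2 kcal/mol to -0.1 kcal/mol. With this step's own numbers the rule reads 29.7 kcal/mol less 0.7 kcal/mol, or 29.0 kcal/mol; the calculation in the conductor-like model of acetonitrile gives 29.4 kcal/mol, so that 0.4 kcal/mol lies between the two, inside the margin; the barrier in the gas phase, left as it is, lies 0.3 kcal/mol from the value computed in the conductor-like model of acetonitrile: nearer than the rule's estimate.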